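`COc1ccc(-c2nc3sc(C)nn3c2[C:4](C)=[O:3])cc1.[FeH2:5]<-1<-2(<-[NH:8](CC[P:9]1(C)C)CC[P:7]2(C)C)<-[C-]#[O+]`

The organic partner is a ketone: C4 carries O3 and a methyl group and is bound to a ring carbon of a fused imidazothiadiazole, which also bears a methoxyphenyl group and a second methyl group. You asked what it costs iron to put its hydrogen H5a on C4, and this is the step, from ketone and iron dihydride complex to alkoxide and iron cation: `COc1ccc(-c2nc3sc(C)nn3c2[C:4](C)=[O:3])cc1.[FeH2:5]<-1<-2(<-[NH:8](CC[P:9]1(C)C)CC[P:7]2(C)C)<-[C-]#[O+]>>COc1ccc(-c2nc3sc(C)nn3c2[C@H:4](C)[O-:3])cc1.[FeH+:5]<-1<-2(<-[P:7](C)(C)CC[NH:8]2CC[P:9]1(C)C)<-[C-]#[O+]`

At the start the two molecules lie together as one complex. At the start Fe5 holds carbon monoxide and an amine pincer with two dimethylphosphino arms. Ethylene bridges link N8 to P7 and to P9, Fe5 also carries H5b and H5a, and H8 sits on N8. The drawing shows a hydride transfer from iron to a carbonyl carbon, which gives an ion pair. As drawn, C4-H5a forms, and Fe5-H5a breaks. The drawing omits it, but at the end H5a is still held by Fe5 as well. In the product form C4 carries the former H5a, O3 and its methyl group, and O3 bears a negative charge. Coordinates and energies were computed with a neural network potential, OrbMol v2. All three points were computed with paired spins, as a singlet.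

The forecaster saw the structures, the type of step, the method and a remark on the start, but no number. The forecaster began at the metal, reasoning that the hydrides sat opposite each other and each weakened the other's bond, while the accepting carbon monoxide sat cis to H5a, and it judged H5a strongly hydridic. It judged that the small, electron-rich phosphino arms added electron density and left the site open, with hindrance minor. C4 seemed only moderately electrophilic, for the electron-poor fused ring helped while conjugation and the twist of the neighbouring aryl group took some of that back. The amine proton H8 was taken to stay on nitrogen yet to hydrogen-bond to O3 and steady the growing negative charge, and with no ligand to lose first, the forecaster looked for a low barrier. It reasoned that separating charge in the gas phase cost energy, but that the alkoxide stayed pinned by H8 beside the cationic iron, which the remaining hydride stabilised, and that the new carbon-hydrogen bond paid some of it back, and it expected a mildly uphill step with a fairly late saddle point. Even so, C4-H5a was pictured as still long there, as in other metal hydride transfers, with Fe5-H5a only somewhat stretched.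

Turn now to what the calculation found, starting with the moving hydrogen H5a. C4-H5a comes to 1.61 Å in the transition state. On C4-H5a at the transition state the forecaster named 1.65 Å, which is 0.04 Å too long. At the transition state Fe5-H5a measures 1.66 Å. The forecast of 1.67 Å for Fe5-H5a at the saddle point proved 0.01 Å too long. Next come the atoms around the ketone oxygen. O3-C4 is 1.26 Å at the saddle, and O3···H8 reads 1.71 Å in the transition state. N8-H8 measures 1.04 Å in the transition structure. The remaining holds on iron read as follows. At the transition state Fe5-N8 stands at 2.06 Å, and at the saddle point Fe5-P7 comes to 2.17 Å. At the transition state Fe5-P9 stands at 2.19 Å, and Fe5-H5b is 1.54 Å in the transition state. Bond lengths at the start and the end are left out, as too few were checked. H8 stays on N8, and at the end it holds O3 in an ion pair, and its own move was not followed.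

OrbMol v2 aims to copy ωB97M-V/def2-TZVPD, and a small network taught at that level on similar steps corrected the electronic energies. Zero-point energy is left out of the electronic energies, and a hydrogen moves in this step. Gas-phase electronic energy is meant, measured from the starting form. The answer to your question is a saddle point 6.9 kcal/mol above the start. The barrier counts from one conformer and arrangement of the partners, and a lower one is not ruled out. The forecast of 9.0 kcal/mol for the barrier ended up 2.1 kcal/mol too high. The end lies 2.5 kcal/mol above the start. On the end minus the start the forecaster named 4.0 kcal/mol, which is 1.5 kcal/mol too high. The remaining steps of the cycle were not calculated.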